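For the step `[H]/N=[C:4](\C)[C@H:3](C)[C:8](=O)[OH:1]>>C[CH:3]=[C:8]=O.[H]/N=[C:4](\C)[OH:1]`, which bonds change, and what barrier does the calculation give for it? In `[H]/N=[C:4](\C)[C@H:3](C)[C:8](=O)[OH:1]`, a carboxylic acid that also carries an imine, C3, a stereocentre as drawn, bears a methyl group and a hydrogen and stands between two carbons. One of these is C4, the imine carbon, double-bonded to a nitrogen that carries a hydrogen and bearing a methyl group of its own. The other is C8, the carboxyl carbon, with its carbonyl oxygen and the hydroxyl oxygen O1. What changes in this step is this: a carbon-oxygen bond forms, a carbon-carbon bond breaks, a carbon-oxygen bond breaks and a carbon-carbon single bond becomes a double bond; the class of this step holds steps that start from one molecule, taken from two public data sets and computed anew, that share one pattern of such changes with it. Of a structure only the changing bonds, and which of them have an atom in common, decide on membership; 10 non-hydrogen atoms is the largest member's size. The hydroxyl oxygen O1 changes carbon: C8-O1 breaks and C4-O1 forms. C3-C4 breaks in the same step. At the saddle point the reacting atoms C3, C4, O1 and C8 form a ring of four atoms. The step ends in two molecules. One is the ketene `C[CH:3]=[C:8]=O`, in which C3-C8 rises to a double bond; C8 now bears two double bonds, one to C3 and one to the carbonyl oxygen. The other is the imidic acid `[H]/N=[C:4](\C)[OH:1]`, in which C4 now bears the hydroxyl group on O1 beside its methyl group and its imine nitrogen. Both barriers are electronic energies in the gas phase, counted from the minimum at the reactant end of the path, on geometries from B3LYP-D3(BJ)/def2-SVP. This step's barrier reads 88.4 kcal/mol at B3LYP-D3(BJ)/def2-SVP and 86.9 kcal/mol at ωB97M-V/def2-TZVP, a move by -1.5 kcal/mol. The class's own record, 343 steps computed alike: a median move of +3.6 kcal/mol, eight of ten from +0.9 kcal/mol to +6.6 kcal/mol: this step lies under the lower end of that span. What to allow for on a next step of this class computed alike: 3.0 kcal/mol around the barrier at B3LYP-D3(BJ)/def2-SVP with the class's median added, as in eight of ten or more of these steps. This step's own barriers, 88.4 kcal/mol at B3LYP-D3(BJ)/def2-SVP and 86.9 kcal/mol at ωB97M-V/def2-TZVP, differ by 1.5 kcal/mol; the sum with the median, 92.0 kcal/mol, is 5.1 kcal/mol off, outside the allowance; for this one step adding the median widens the miss. This step is one of the 343 steps counted.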